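`CN(C)/[CH:7]=[CH:1]/[CH:8]=[CH2:5].COC(=O)[CH:2]=[CH2:4]`

Student: If a paper quotes one barrier for this cycloaddition, how far does that number depend on the level at which it was evaluated?

Tutor: Begin with the ring of six reacting atoms at the saddle point: C5, C8, C1 and C7 come from the diene `C=C/C=C/N(C)C`, C2 and C4 from the acrylate `C=CC(=O)OC`. Here is the whole step with its labels: `CN(C)/[CH:7]=[CH:1]/[CH:8]=[CH2:5].COC(=O)[CH:2]=[CH2:4]>>COC(=O)[C@@H:2]1[CH2:5][CH:8]=[CH:1][C@H:7](N(C)C)[CH2:4]1`. Two new bonds close that ring. C5-C2 forms between the methylene end of the diene and the carbon that carries the ester group. C7-C4 forms between the carbon that carries the dimethylamino group and the methylene end of the acrylate. Inside the diene, C5-C8 drops to a single bond, C1-C7 drops to a single bond, and C8-C1 rises to a double bond. In the acrylate, C2-C4 drops to a single bond. The diene reacts in its s-cis shape, and the approach is endo. The product `COC(=O)[C@@H]1CC=C[C@H](N(C)C)C1` is a cyclohexene.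

The saddle point and the minima on both sides were optimised at B3LYP-D3(BJ)/def2-SVP; each other level is a single point on those geometries. Now the questions. How high is the barrier at the geometry's own level? What does each of the other two levels make of it, and of the reaction energy?

A convention is needed before any energy: barriers are counted from the separated molecules; unless something else is named they are given in electronic energy, in the gas phase, at B3LYP-D3(BJ)/def2-SVP. The optimised structures yield a barrier in electronic energy above the separated molecules at B3LYP-D3(BJ)/def2-SVP in the gas phase that comes to 12.9 kcal/mol. Beside it stands a reaction energy of -35.5 kcal/mol in electronic energy between the separate, relaxed molecules of the two sides at B3LYP-D3(BJ)/def2-SVP in the gas phase.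

Take the other hybrid with the same basis set next. The single points there give a barrier in electronic energy above the separated molecules at PBE0-D3(BJ)/def2-SVP//B3LYP-D3(BJ)/def2-SVP in the gas phase that comes to 10.6 kcal/mol. As for the shift, set against B3LYP-D3(BJ)/def2-SVP, PBE0-D3(BJ)/def2-SVP//B3LYP-D3(BJ)/def2-SVP lowers the barrier, counted from the separated molecules, by 2.2 kcal/mol, both in electronic energy in the gas phase. For the step as a whole, this level has a reaction energy of -45.2 kcal/mol in electronic energy between the separate, relaxed molecules of the two sides at PBE0-D3(BJ)/def2-SVP//B3LYP-D3(BJ)/def2-SVP in the gas phase.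

Then comes the third level. The result is a barrier in electronic energy above the separated molecules at M06-2X/def2-TZVP//B3LYP-D3(BJ)/def2-SVP in the gas phase that comes to 18.1 kcal/mol, and with it a reaction energy of -36.3 kcal/mol in electronic energy between the separate, relaxed molecules of the two sides at M06-2X/def2-TZVP//B3LYP-D3(BJ)/def2-SVP in the gas phase. Set against B3LYP-D3(BJ)/def2-SVP, M06-2X/def2-TZVP//B3LYP-D3(BJ)/def2-SVP raises the barrier, counted from the separated molecules, by 5.2 kcal/mol, both in electronic energy in the gas phase.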